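Take the drawing of the step, `FC(F)(F)[C:5]#[N+:6][O-:4].C1COC([C:8]#[N:9])O1>>FC(F)(F)[c:5]1[n:6][o:4][c:8](C2OCCO2)[n:9]1`, and look at what sits on the reacting atoms. C5 carries the trifluoromethyl group and is triply bonded to N6, and N6 carries O4, which bears the negative charge. In the other partner, C8 carries a ring of five atoms with two oxygens in it, and C8 is triply bonded to N9. Two bonds form, C5-N9 and O4-C8, so a new ring closes through C5, N6, O4, C8 and N9.

As drawn, from left to right, this step is a 1,3-dipolar cycloaddition of a nitrile oxide to a cyano group.

How high is the barrier of this step? And when you quote it, which kind of energy do you mean, and where does your count start? Let us settle the convention. Here the level is ωB97M-V/def2-TZVP//B3LYP-D3(BJ)/def2-SVP in the gas phase, energies are told in electronic energy and a barrier is measured from the separated molecules, save where something else is named. On that convention the saddle point stands at a barrier that comes to 12.8 kcal/mol above the separated molecules, in electronic energy at ωB97M-V/def2-TZVP//B3LYP-D3(BJ)/def2-SVP in the gas phase.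

Now walk along the kinds of energy, one at a time. What do you get with zero-point energy included? You get a barrier that comes to 13.3 kcal/mol above the separated molecules, in electronic energy with zero-point energy at ωB97M-V/def2-TZVP//B3LYP-D3(BJ)/def2-SVP in the gas phase. The enthalpy of activation is the heat content of the transition state minus that of the reactants, at constant pressure and with the vibrational and thermal terms included. For this step the calculation arrives at a barrier that comes to 13.0 kcal/mol above the separated molecules, in enthalpy at ωB97M-V/def2-TZVP//B3LYP-D3(BJ)/def2-SVP in the gas phase.

And free energy? Here you meet a barrier that comes to 24.2 kcal/mol above the separated molecules, in free energy (harmonic, 1 atm) at ωB97M-V/def2-TZVP//B3LYP-D3(BJ)/def2-SVP in the gas phase. Give the low modes their own treatment and the number becomes a barrier that comes to 25.9 kcal/mol above the separated molecules, in free energy (low modes after Grimme, 1 atm) at ωB97M-V/def2-TZVP//B3LYP-D3(BJ)/def2-SVP in the gas phase. Now turn to the standard state. With that same treatment of the low modes, you read a barrier that comes to 24.0 kcal/mol above the separated molecules, in free energy (low modes after Grimme, 1 M) at ωB97M-V/def2-TZVP//B3LYP-D3(BJ)/def2-SVP in the gas phase. Back with the plain harmonic modes, the figure is a barrier that comes to 22.3 kcal/mol above the separated molecules, in free energy (harmonic, 1 M) at ωB97M-V/def2-TZVP//B3LYP-D3(BJ)/def2-SVP in the gas phase.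

Where does the count start? Until now it has started from the separated molecules. The two partners also form a complex, and that gives you a second zero. On that count the calculation yields a barrier that comes to 17.7 kcal/mol above the complex of the two partners, in electronic energy at ωB97M-V/def2-TZVP//B3LYP-D3(BJ)/def2-SVP in the gas phase. The free-energy count from there comes out as a barrier that comes to 18.4 kcal/mol above the complex of the two partners, in free energy (low modes after Grimme, 1 atm) at ωB97M-V/def2-TZVP//B3LYP-D3(BJ)/def2-SVP in the gas phase.

How far apart do the two zeros lie? Counted from the complex of the two partners the barrier in electronic energy at B3LYP-D3(BJ)/def2-SVP in the gas phase is 6.2 kcal/mol higher than counted from the separated molecules. The depth of the complex is no sharp number here: in a double-zeta basis close partners borrow each other's basis functions, and that lowers both the complex and the transition state by a few kcal/mol against the separated molecules.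

And where does the step lead? The step has a reaction energy of -54.3 kcal/mol between the minima at the two ends of the path, in electronic energy at B3LYP-D3(BJ)/def2-SVP in the gas phase. The calculation also has a reaction energy of -60.3 kcal/mol between the minima at the two ends of the path, in electronic energy at ωB97M-V/def2-TZVP//B3LYP-D3(BJ)/def2-SVP in the gas phase.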